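Take a look with me at what you can read off the drawing, and ask which groups sit on or next to the reacting atoms. Here is the reaction: `CO[c:3]1[cH:5][cH:2]o[cH:7]1.COC(=O)[CH:9]=[O:1]>>COC(=O)[C@@H:9]1[C@@H:2]2O[C@@H:7]([C:3](OC)=[CH:5]2)[O:1]1`. As drawn, from left to right, this step is a hetero-Diels-Alder reaction of a diene with a heterodienophile.

What is the molecule on the left? It is a methoxyfuran, `CO[c:3]1[cH:5][cH:2]o[cH:7]1`, a five-membered ring of one oxygen and four carbons. Read the ring round from that oxygen and you meet C2, C5, C3 and C7, and from C7 you are back at the oxygen. C2 and C7 each carry one hydrogen, and each stands right next to the ring oxygen. The methoxy group stands on C3, so C7 has it on its neighbour, while C5 lies between it and C2.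

And the partner? It is methyl glyoxylate, `COC(=O)[CH:9]=[O:1]`. Its aldehyde carbon C9 carries one hydrogen and the double bond to O1, and the ester group stands directly on it.

Which bonds change? Two bonds form: C2-C9 and C7-O1. The carbon end of the aldehyde goes to C2, and its oxygen end goes to C7. C9-O1 drops to a single bond. In the ring, with its double bonds drawn between C2 and C5 and between C3 and C7, C2-C5 drops to a single bond, C3-C7 drops to a single bond, and C5-C3 rises to a double bond.

What is new in the product, `COC(=O)[C@H:9]1[O:1][C@H:7]2O[C@@H:2]1[CH:5]=[C:3]2OC`? The ring oxygen now bridges C2 and C7, and a second bridge, C9 and O1, spans the same two carbons. C3 bears its methoxy group on the new double bond, and C9 bears the ester group, a hydrogen, C2 and O1.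

Gas phase, electronic energies, barriers from the separated molecules; the geometries come from B3LYP-D3(BJ)/def2-SVP. This step's numbers are for its exo transition state. 22.2 kcal/mol at B3LYP/def2-SVP, 15.7 kcal/mol at B3LYP-D3(BJ)/def2-SVP: this step's barrier moves by -6.5 kcal/mol between the two. In its class, 638 steps computed alike, the same change comes to -7.2 kcal/mol in the median and to between -8.9 kcal/mol and -6.0 kcal/mol in eight of ten: this step lies inside that span. In eight of ten or more of these steps the class's median, added to the barrier at B3LYP/def2-SVP, gave the barrier at B3LYP-D3(BJ)/def2-SVP to within 1.7 kcal/mol: on a next step of the class computed alike allow for that much. For this step too the sum came within the allowance: 15.0 kcal/mol, 0.7 kcal/mol from its barrier at B3LYP-D3(BJ)/def2-SVP.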